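`CCCc1cccc(-[c:4]2[n:5][s:9][c:8](=O)[o:2]2)c1`

On C4 of the heterocycle sits an aryl group, a phenyl ring that bears a propyl chain in the meta position. C8 carries an exocyclic carbonyl oxygen and is bonded to S9 and O2. N5 stands between C4 and S9, and O2 links C4 to C8. None of these ring atoms bears a hydrogen. The whole change is written `CCCc1cccc(-[c:4]2[n:5][s:9][c:8](=O)[o:2]2)c1>>CCCc1cccc([C:4]#[N+:5][S-:9])c1.O=[C:8]=[O:2]`. The reactant on the left is a five-membered heterocycle with oxygen, nitrogen and sulfur among its ring atoms, and the right side shows two separate molecules.

Which bonds have to change to get from left to right? Carbon dioxide on the right holds C8, O2 and the exocyclic oxygen, and the aryl-bearing fragment holds C4, N5 and S9. The two fragments share no bond, so C4-O2 and S9-C8 must break. C8-O2, a single bond in the ring, rises to a double bond in carbon dioxide. C4-N5, drawn inside the ring on the left, ends as the triple bond of `CCCc1cccc([C:4]#[N+:5][S-:9])c1`. The nitrogen-sulfur bond remains, and S9 ends as the terminal atom of the chain. The phenyl ring and its propyl chain appear unchanged on the right, still attached to C4. The product `CCCc1cccc([C:4]#[N+:5][S-:9])c1` is drawn with a formal positive charge on N5 and a formal negative charge on S9, while the reactant is drawn with no formal charges. The drawing says what changes; how high the barrier to that change stands is the question for the calculation.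

No structure was relaxed in a solvent: each number there rests on single points at the gas-phase geometries and is set against the gas phase; energies are electronic, at B3LYP-D3(BJ)/def2-SVP, the barrier counted from the minimum at the reactant end of the path; 0.5 kcal/mol or less counts as about the same. For the loss of carbon dioxide from `CCCc1cccc(-[c:4]2[n:5][s:9][c:8](=O)[o:2]2)c1`, the calculation arrives at a barrier of 33.5 kcal/mol in the gas phase. Acetonitrile lowers the barrier by 1.2 kcal/mol in the conductor-like model and lowers it by 1.6 kcal/mol in SMD. Toluene lowers the barrier by 0.6 kcal/mol in the conductor-like model and lowers it by 1.0 kcal/mol in SMD. In the conductor-like model the barrier comes out 0.6 kcal/mol lower in acetonitrile than in toluene. The exocyclic oxygen keeps its bond to C8 through the step as drawn and ends as the second oxygen of carbon dioxide. Charges are IAO charges. The labelled atoms are the ring atoms C4, N5, S9, C8 and O2 of the reactant as drawn; at them C4-O2 and S9-C8 break, C4-N5 ends as a triple bond and C8-O2 rises to a double bond. The labelled atoms bear 0.19 e less charge, whatever its sign, at the transition state than at the reactant end of the path. Take 100 steps computed alike whose labelled atoms bear over 0.10 e less charge, signs aside, at the transition state: acetonitrile in the conductor-like model lowers the barrier in 31 of them, leaves it about the same in 35 and raises it in 34; this step is among the 31 with the lower barrier; in SMD acetonitrile lowers this step's barrier. With the geometries unchanged, a better level, ωB97M-V/def2-TZVP, gives this step a gas-phase barrier of 41.0 kcal/mol.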